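Start with the groups around the reacting atoms. In `N#C[C:4]#[N+:3][O-:1]` the carbon C4 carries a cyano group and is joined to N3, which bears a formal positive charge; O1, at the end of the chain, bears the negative one. In `COC(=O)[C:5](F)=[CH2:6]` the carbon C5 holds a fluorine and a methyl ester group, while C6 is a plain methylene end.

What has to happen for these two molecules to give `COC(=O)[C@:5]1(F)[C:4](C#N)=[N:3][O:1][CH2:6]1`? C4-C5 forms and O1-C6 forms. C4-N3 drops to a double bond and C5-C6 drops to a single bond. The product is a five-membered ring in which C5 has become a stereocentre bearing fluorine and ester.

What shape does the saddle point take? The reacting atoms form a ring of five atoms, with the ester carbonyl group s-cis to the C5-C6 double bond.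

How high is the barrier, and what must be named along with the number for it to mean anything? The convention comes before any value: the level is ωB97M-V/def2-TZVP//B3LYP-D3(BJ)/def2-SVP in the gas phase and the energies are given in electronic energy, unless something else is named; a barrier is counted from the separated molecules.

With that fixed, the calculation gives a barrier in electronic energy above the separated molecules at ωB97M-V/def2-TZVP//B3LYP-D3(BJ)/def2-SVP in the gas phase that comes to 15.2 kcal/mol.

What do other levels make of the same geometries? Side by side, with the saddle point and the minima on both sides kept as optimised at B3LYP-D3(BJ)/def2-SVP, the barrier in electronic energy above the separated molecules in the gas phase comes to 11.8 kcal/mol at B3LYP-D3(BJ)/def2-SVP, 9.7 kcal/mol at B3LYP-D3(BJ)/6-31G(d), 16.7 kcal/mol at M06-2X/6-311+G(d,p), 15.7 kcal/mol at ωB97X-D/def2-SVP and 15.2 kcal/mol at ωB97M-V/def2-TZVP.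

How does each stand against the level that produced the geometry? Changing the basis set alone comes up as the opening case: set against B3LYP-D3(BJ)/def2-SVP, B3LYP-D3(BJ)/6-31G(d)//B3LYP-D3(BJ)/def2-SVP lowers the barrier, counted from the separated molecules, by 2.2 kcal/mol, both in electronic energy in the gas phase.

Next comes a change of functional and basis set at once: set against B3LYP-D3(BJ)/def2-SVP, M06-2X/6-311+G(d,p)//B3LYP-D3(BJ)/def2-SVP raises the barrier, counted from the separated molecules, by 4.9 kcal/mol, both in electronic energy in the gas phase.

The remaining case keeps the basis set of the geometry and changes the functional: set against B3LYP-D3(BJ)/def2-SVP, ωB97X-D/def2-SVP//B3LYP-D3(BJ)/def2-SVP raises the barrier, counted from the separated molecules, by 3.8 kcal/mol, both in electronic energy in the gas phase.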